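Take the step as drawn, and start with the groups on and next to its reacting atoms: `C/[C:7]([CH3:5])=[CH:6]/[CH:3]=[N:1]/c1ccccc1F>>C[C:7](=[CH2:5])/[CH:6]=[CH:3]\[NH:1]c1ccccc1F`. As drawn, from left to right, this step is a [1,5] sigmatropic shift of hydrogen from a methyl group, cis to the imine carbon and facing the lone pair of nitrogen, to the nitrogen of a 1-azadiene, giving a dienamine. What sits at the carbon that holds H5 on the left? C5 is a methyl carbon bonded to C7, and C7 carries a second methyl group. What sits at the nitrogen? In the azadiene, N1 has a double bond to C3 and carries a benzene ring, with a fluorine on the ring carbon next to the one bonded to N1. You can count the hydrogens at the two reacting atoms: C5 has three on the left and two on the right, and N1 has none on the left and one on the right. Which bonds to hydrogen change? N1-H5 forms, and C5-H5 breaks. What happens along the chain between C5 and N1? C5-C7 rises to a double bond, and C7-C6 drops to a single bond. C6-C3 rises to a double bond, and C3-N1 drops to a single bond. On the right you now have the dienamine, with a methylene end at C5. Look at the new double bond in its drawing: C7 and N1 stand cis across C6-C3.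

The level is B3LYP-D3(BJ)/def2-SVP in the gas phase, for geometries and harmonic frequencies too; both reaction energies are taken between the reactant and the product, each at its lowest located minimum, the reactant side's energy being taken off the product side's; in this class one molecule becomes another; each species counts as an ideal gas at 1 atm, 298.15 K. The electronic reaction energy of this step, 1.3 kcal/mol, becomes 2.6 kcal/mol in free energy: the correction amounts to +1.3 kcal/mol. +0.4 kcal/mol is the entropy term by itself: with the count of molecules unchanged, translation carries over and rotation nearly so; the rest of the correction, +0.9 kcal/mol, is zero-point energy and thermal enthalpy. Leaving the class aside and counting all 14,077 computed steps in which one molecule becomes another, none larger than 26 non-hydrogen atoms, the corrections centre on a median of 0.0 kcal/mol, with four in five between -1.7 kcal/mol and +2.8 kcal/mol; where no class is known, nothing is added to the electronic reaction energy; keep a margin of 2.8 kcal/mol. +1.2 kcal/mol is the median correction of 71 counted steps of this one class; four in five of them lie from +0.7 kcal/mol to +2.0 kcal/mol; the step told here stands inside that range. The finer rule puts the reaction energy in free energy of a further step of the class at its electronic reaction energy plus 1.2 kcal/mol, margin 0.8 kcal/mol (how far that range reaches from its median); the margins told here describe the correction's spread, not the reaction energy's accuracy. Worked on this step, the rule by the count of molecules keeps 1.3 kcal/mol; computed: 2.6 kcal/mol; 1.3 kcal/mol apart, inside the count's margin of 2.8 kcal/mol. By the class's rule the estimate is 1.3 kcal/mol plus 1.2 kcal/mol, or 2.5 kcal/mol: a gap of 0.1 kcal/mol to the computed 2.6 kcal/mol, inside that rule's margin of 0.8 kcal/mol; of the two the class's rule lands nearer.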